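`COC(=O)[C:9]1=[C:3](OC)[CH2:8][O:5][C:4](=O)[CH2:2]1`

Start with the ring. The reactant is a six-membered lactone: C4 is the carbonyl carbon, O5 is the ring oxygen bonded to it, C8 is the methylene on O5, and C2 is the methylene on C4. The other two ring carbons, C9 and C3, share the ring's carbon-carbon double bond. C9 carries the methyl ester group and is bonded to C2; C3 carries the methoxy group and is bonded to C8. So each end of that double bond has a substituent of its own and a methylene next to it.

The step as drawn is `COC(=O)[C:9]1=[C:3](OC)[CH2:8][O:5][C:4](=O)[CH2:2]1>>COC(=O)[C:9]([C:3](OC)=[CH2:8])=[CH2:2].O=[C:4]=[O:5]`. Reading across the arrow, one ring gives two molecules. C4 leaves with O5 and its carbonyl oxygen as carbon dioxide, `O=[C:4]=[O:5]`, and the four carbons C2, C9, C3 and C8 stay in one chain as the diene `[CH2:8]=[C:3](OC)[C:9](=[CH2:2])C(=O)OC`. Two ring bonds have to break for that, C2-C4 and C8-O5. Each of them is a bond to the lactone unit. No new bond joins atoms that were apart in the ring; all the other changes are changes of bond order on bonds already there. The two methylenes C2 and C8 become the ends of the diene, and the ester and methoxy groups end up on its two inner carbons, C9 and C3.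

How high is the barrier to taking this ring apart? Energies are electronic, at B3LYP-D3(BJ)/def2-SVP; the barrier is counted from the minimum at the reactant end of the path; each number in a solvent rests on single points at the gas-phase geometries and is set against the gas phase; 0.5 kcal/mol or less counts as about the same. The calculation gives this ring opening a barrier of 44.9 kcal/mol in the gas phase. The carbonyl oxygen on C4 ends up as the second oxygen of carbon dioxide. Acetonitrile lowers the barrier by 1.5 kcal/mol in the conductor-like model and lowers it by 1.3 kcal/mol in SMD. C2 and C8 keep their hydrogens: both are methylene carbons in the reactant and in the diene. Toluene lowers the barrier by 0.7 kcal/mol in the conductor-like model and lowers it by 0.4 kcal/mol in SMD: the second counts as about the same as in the gas phase. Of the two solvents in the conductor-like model, acetonitrile gives the lower barrier, by 0.8 kcal/mol. Charges are IAO charges. The labelled atoms are the ring atoms of the reactant as drawn, C2, C3, C4, O5, C8 and C9: C2-C4 breaks, C8-O5 breaks, C2-C9 rises to a double bond, C3-C8 rises to a double bond, O5-C4 rises to a double bond, and C9-C3 drops to a single bond. Signs aside, the labelled atoms bear about as much charge at the transition state as at the reactant end of the path. Of every 100 steps computed alike whose labelled atoms bear about as much charge, signs aside, at the transition state, acetonitrile in the conductor-like model lowers the barrier in 55, leaves it about the same in 33 and raises it in 12: this step is one of the 55 with the lower barrier; in SMD acetonitrile lowers this step's barrier.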